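Let us begin at the reactant end of the path, before any bond has started to change. The reaction as drawn is `COC(=O)[C:3](/[CH:9]=[CH:4]/c1cccc([N+](=O)[O-])c1)=[N+:7]=[N-:1]>>COC(=O)[C:3]1=[CH:9][C@@H:4](c2cccc([N+](=O)[O-])c2)[N:1]=[N:7]1`. The step drawn here, read from left to right, is a 1,5-electrocyclisation of a vinyldiazo compound to a 3H-pyrazole.

What do you have on the left? An open chain, with no ring among the reacting atoms. C3 is the carbon of the diazo group: it carries N7, and N7 carries N1 at the terminus. The drawing places a positive formal charge on N7 and a negative one on N1. C3 also holds a methyl ester group through the carbonyl carbon, and it holds the vinyl unit, in which C9 is double-bonded to C4.

What sits at the other end of that vinyl unit? C4 carries one hydrogen and a phenyl ring, and this phenyl ring bears a nitro group at the meta position. C9, between C3 and C4, carries a hydrogen and no other group. So the two substituents stand at opposite ends of the chain: the ester group on C3, the nitrophenyl ring on C4.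

Now look at the right-hand side. The product holds a five-membered ring. Walk round it and you pass C3, C9, C4, N1 and N7, and then you are back at C3.

Which bond is new? C4-N1 forms, joining the end of the vinyl unit to the end of the diazo group. That is the one bond that forms, and no bond breaks. The carbon chain changes as well: C4-C9 drops to a single bond, and C9-C3 rises to a double bond. In the diazo group, C3-N7 drops to a single bond. N7-N1 is drawn as a double bond on both sides of the arrow.

Where have the groups ended up? The ester group still stands on C3, which is now a ring carbon, double-bonded to C9 and attached to N7. C9 keeps its hydrogen. C4 is now a saturated ring carbon with four different neighbours: its hydrogen, the nitrophenyl ring, C9 and N1. It is drawn with a defined configuration. The formal charges on N7 and N1 are gone from the drawing.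

Between these two ends, how far has C4-N1 come at the saddle point?

Energies are electronic, at B3LYP-D3(BJ)/def2-SVP in the gas phase, counted from the minimum at the reactant end of the path; how far a bond has come means the share made of its change in Wiberg bond order between the path's two ends. This step's barrier is 28.2 kcal/mol and its reaction energy +8.4 kcal/mol. At the saddle point C4-N1 measures 2.17 Å (bond order 0.43). The 73 steps of its class, computed alike, have a median of 41% for how far the forming bond has come at the saddle point, and eight of ten lie between 38% and 43%; here it is 40%: this step lies inside that span. Cut in two at their median reaction energy, -2.4 kcal/mol, these steps part so: the half with the lower reaction energies has its saddle points at a median of 39%, the other half at 42%: in this class the bonds have come less far at the saddle points of the steps with the lower reaction energies; this step is of the half with the higher reaction energies. Its class beside two others computed alike, in the order of their median reaction energies; each gives that median and the median of how far the bonds have come at the saddle points: 342 steps of the kind an intramolecular Diels-Alder reaction: -36.4 kcal/mol, 35%; 57 steps of the kind a 1,3-dipolar cycloaddition of a nitrone to a nitrile: -16.6 kcal/mol, 40%; this step's own class, 73 steps: -2.4 kcal/mol, 41%. A next step of this step's class has 3 points to allow for around the class's median: eight of ten or more of its steps keep within that; less far the lower that next step's reaction energy. With the geometries unchanged, a better level, ωB97M-V/def2-TZVP, gives this step a reaction energy of -1.6 kcal/mol. At ωB97M-V/def2-TZVP the median reaction energy for this step's class would be about -9 kcal/mol in place of -2.4 kcal/mol.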